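Here is the reaction as drawn: `c1ccc([NH2+:6][BH3-:9])cc1.C/[CH:2]=[N:8]/C>>c1ccc([NH:6][BH2:9])cc1.C[CH2:2][NH:8]C`. As drawn, from left to right, this step is a transfer of two hydrogens from an amine borane to an imine.

What do you find at the reacting atoms? On the left, N6 carries a phenyl ring, H6 and B9, and the drawing gives it a formal positive charge. B9 carries three hydrogens, H9 among them, and a formal negative charge. Now the imine: C2 carries a methyl group and one hydrogen, and N8 carries a methyl group. Which bonds change? You can read four from the drawing: N6-H6 breaks, B9-H9 breaks, H6-N8 forms and H9-C2 forms. H6 passes from N6 to N8, and H9 passes from B9 to C2. The C2-N8 bond drops to a single bond. And what stands on the right? In one product, N6 carries the phenyl ring and one hydrogen, B9 carries two hydrogens, and both atoms are free of formal charge. The other product is an amine: C2 and its two neighbouring carbon and hydrogen partners now make an ethyl group on N8, which also carries a methyl group and the former H6.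

The zero of every barrier is the separated molecules; the level is B3LYP-D3(BJ)/def2-SVP throughout, and the kind of energy is electronic; every structure stays as optimised in the gas phase; a solvent model changes the energy alone. This step has a barrier of 2.6 kcal/mol in the gas phase and one of 6.8 kcal/mol in a conductor-like polarizable continuum model of acetonitrile; the shift with the change of medium is +4.2 kcal/mol. Among the steps counted for the class, 117 in all, this change of medium moves the barrier by +9.4 kcal/mol in the median; +6.9 kcal/mol to +11.1 kcal/mol covers eight of ten steps; this step, itself counted, lies below that span. When a further step of the class is taken up, the estimate of the barrier in the conductor-like model of acetonitrile is the value in the gas phase plus 9.4 kcal/mol, in most cases within 2.5 kcal/mol, the farthest that the span runs from its median; such a margin leaves the continuum model's own error aside. Carried out on this step, the rule gives 2.6 kcal/mol plus 9.4 kcal/mol, that is 12.0 kcal/mol; computed in the conductor-like model of acetonitrile, the barrier is 6.8 kcal/mol; the two lie 5.2 kcal/mol apart, outside the margin; had nothing been added, only 4.2 kcal/mol would lie between the two: this step is served better without the rule.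

How often such an estimate holds was counted on some computed cases of the class; for further cases it may hold less often.

This step's gas-phase barrier is better taken from ωB97M-V/def2-TZVP, which on the same geometries gives 10.2 kcal/mol.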